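The starting structure, `CO[C:1]([O:9][C@H:6](c1ccccc1F)[CH:7]=[CH2:3])=[CH2:8]`, places two groups around the reacting atoms. C1 carries a methoxy group, is bonded to O9 and is double-bonded to the methylene end C8. O9 leads to C6, which bears an ortho-fluorophenyl group and C7, and C7 is double-bonded to a second methylene end, C3. The ring of the aryl group thus stands on a reacting atom, while the methoxy group stands on C1, between O9 and C8.

From these connections the bond changes can be read directly. C8-C3 forms and O9-C6 breaks. C1-O9 rises to a double bond, which gives the ester group, and C6-C7 rises to a double bond, which gives the alkene. C8-C1 drops to a single bond, and C7-C3 drops to a single bond. The product is either the Z-alkene `COC(=O)CC/C=C\c1ccccc1F` or the E-alkene `COC(=O)CC/C=C/c1ccccc1F`. Four paths share these changes, and at each transition state the reacting atoms form a ring of six atoms. The paths go by two names each: chair or boat for the shape of that ring, Z-alkene or E-alkene for the product. The structures fix the bond changes and leave open how the four paths differ in energy.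

From the structures one would expect the aryl group on C6 to be the substituent that matters. The forecaster reasoned that a chair with this group pseudo-equatorial would deliver the E-alkene. The forecaster reasoned that a chair with it pseudo-axial would deliver the Z-alkene and should lie above the first chair. The forecaster argued that eclipsing and a flagpole contact should place both boats above both chairs. The forecaster mistakenly thought that the link would invert within the boat, with a pseudo-equatorial aryl giving the Z-alkene and a pseudo-axial aryl giving the E-alkene, when in fact the link is the same in the boat as in the chair. The forecaster expected that the barriers would rise from the chair E-alkene path through the chair Z-alkene path and the boat Z-alkene path to the boat E-alkene path.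

What follows is electronic energy at ωB97M-V/def2-TZVP on geometries from B3LYP-D3(BJ)/def2-SVP in the gas phase, with each barrier counted from the reactant at its lowest located minimum, wherever nothing else is named. The blind forecast that the barriers would rise in the order the chair E-alkene path, the chair Z-alkene path, the boat Z-alkene path and the boat E-alkene path does not hold: in rising order of the barrier in electronic energy above the reactant at its lowest located minimum at ωB97M-V/def2-TZVP//B3LYP-D3(BJ)/def2-SVP in the gas phase: the chair E-alkene path, 22.4 kcal/mol; the boat E-alkene path, 25.1 kcal/mol; the chair Z-alkene path, 26.5 kcal/mol; the boat Z-alkene path, 29.3 kcal/mol.

The chair E-alkene path is favoured over the boat E-alkene path, of the paths computed: the barrier in electronic energy above the reactant at its lowest located minimum at ωB97M-V/def2-TZVP//B3LYP-D3(BJ)/def2-SVP in the gas phase of the chair E-alkene path lies 2.7 kcal/mol below that of the boat E-alkene path. Within the chair pair, the barrier in electronic energy above the reactant at its lowest located minimum at ωB97M-V/def2-TZVP//B3LYP-D3(BJ)/def2-SVP in the gas phase of the chair E-alkene path lies 4.1 kcal/mol below that of the chair Z-alkene path. For the two alkene products, in rising order of the reaction energy in electronic energy between the reactant and the product, each at its lowest located minimum at ωB97M-V/def2-TZVP//B3LYP-D3(BJ)/def2-SVP in the gas phase: the boat E-alkene path, -37.8 kcal/mol, and the chair E-alkene path, -37.6 kcal/mol, and the boat Z-alkene path, -37.2 kcal/mol, and the chair Z-alkene path, -37.2 kcal/mol, about the same.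

The geometry of the four transition states comes next, and here bond orders are Wiberg bond orders in the IAO basis, at B3LYP-D3(BJ)/def2-SVP. The transition state is early in all four paths.

The boat Z-alkene transition state shows C8-C3 at 2.57 Å and O9-C6 at 1.90 Å at the transition state of the boat Z-alkene path, with a synchronicity of 0.61 at the transition state of the boat Z-alkene path. On this path on average the two forming and breaking bonds stand at 36% of their change in bond order at the transition state of the boat Z-alkene path, and at the transition state of the boat Z-alkene path, O9-C6 is further along than C8-C3.

The chair Z-alkene transition state has C8-C3 at 2.61 Å and O9-C6 at 1.87 Å at the transition state of the chair Z-alkene path, with a synchronicity of 0.57 at the transition state of the chair Z-alkene path. Here on average the two forming and breaking bonds stand at 33% of their change in bond order at the transition state of the chair Z-alkene path, and at the transition state of the chair Z-alkene path, C8-C3 is less advanced than O9-C6.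

Turning to the E-alkene, the boat transition state shows C8-C3 at 2.78 Å and O9-C6 at 1.88 Å at the transition state of the boat E-alkene path, with a synchronicity of 0.48 at the transition state of the boat E-alkene path. For this structure on average the two forming and breaking bonds stand at 31% of their change in bond order at the transition state of the boat E-alkene path, and at the transition state of the boat E-alkene path, C8-C3 is less advanced than O9-C6.

The chair E-alkene transition state has C8-C3 at 2.65 Å and O9-C6 at 1.87 Å at the transition state of the chair E-alkene path, with a synchronicity of 0.55 at the transition state of the chair E-alkene path. In this last case on average the two forming and breaking bonds stand at 34% of their change in bond order at the transition state of the chair E-alkene path, and at the transition state of the chair E-alkene path, C8-C3 is less advanced than O9-C6.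

Set side by side, in rising order of the length of C8-C3 at the transition state: the boat Z-alkene path, 2.57 Å; the chair Z-alkene path, 2.61 Å; the chair E-alkene path, 2.65 Å; the boat E-alkene path, 2.78 Å.

Does the barrier go along with the C8-C3 distance at the transition state here?

Among the four paths, in five of the six pairs that differ in both, the lower barrier in electronic energy above the reactant at its lowest located minimum at ωB97M-V/def2-TZVP//B3LYP-D3(BJ)/def2-SVP in the gas phase goes with the longer C8-C3 distance at the transition state, in the other one with the shorter.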